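`CC(C)(C)C1([S@@H+:8][SiH2-:4])CC1>>CC(C)(C)C1([S:8][SiH3:4])CC1`

`C1CC1C1([S@@H+:8][SiH2-:4])CC1>>C1CC1C1([S:8][SiH3:4])CC1`

Read from left to right, both reactions drawn here are of one class: each is a shift of a hydrogen from sulfur to silicon in the Lewis adduct of a silylene with a single thiol molecule, the second half of the insertion into the S-H bond, computed in the gas phase.

The tert-butyl member and the cyclopropyl member share one core: a cyclopropane ring, three carbons, with a sulfur on one of those carbons. The sulfur, S8, carries a formal plus charge and holds three single bonds: to the ring carbon, to the hydrogen H8 and to the silicon Si4. Si4 carries a formal minus charge and two hydrogens of its own. In both members the S8-H8 bond breaks and the Si4-H8 bond forms. The one change sits on the ring carbon bound to S8: in the tert-butyl member that carbon carries a tert-butyl group, in the cyclopropyl member a cyclopropyl group. The changed group therefore stands next to S8, on a carbon whose own bonds stay as drawn. Each product is a neutral sulfide: S8 links the ring carbon to Si4, which now carries three hydrogens.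

The geometries come from B3LYP-D3(BJ)/def2-SVP for both kinds of energy, the harmonic frequencies from the same level; no lower barrier is named where the two lie within 1.0 kcal/mol; the level and the medium stay the same throughout: B3LYP-D3(BJ)/def2-SVP, in the gas phase; either member's barrier starts from the reactant at its lowest located minimum; 298.15 K and 1 atm, ideal gas, are the conditions of the free energies. In electronic energy the barrier is 17.5 kcal/mol for the tert-butyl member and 16.1 kcal/mol for the cyclopropyl member: the two lie 1.4 kcal/mol apart, and the cyclopropyl member has the lower barrier. For the tert-butyl member the barrier in free energy is 15.2 kcal/mol, for the cyclopropyl member it is 14.3 kcal/mol: 0.9 kcal/mol apart, and so too close to call. The change from electronic energy to free energy moves the tert-butyl member's barrier by -2.3 kcal/mol and the cyclopropyl member's by -1.8 kcal/mol; with its sign, as the cyclopropyl member's barrier less the tert-butyl member's, the gap reads -1.4 kcal/mol and then -0.9 kcal/mol: a move of 0.5 kcal/mol. With 123 pairs of 117 reactions of this class counted, barriers move by 2.3 kcal/mol in the median, gaps by 0.4 kcal/mol, each taken without its sign; in eight of ten pairs the gap moves by 0.9 kcal/mol at most; where the gap is called in electronic energy, in 50 pairs, the order holds in free energy in 41, turns in none and is too close to call in 9; this pair is among those counted. Turning to a further pair of the class, the estimate of the gap in free energy is the gap in electronic energy, to within 0.9 kcal/mol in eight cases of ten; the barriers themselves move at least twice as far: 2.3 kcal/mol in the median against 0.4 kcal/mol; how true the harmonic treatment is lies outside these numbers. Worked on this pair: a move of 0.5 kcal/mol, within the allowance of 0.9 kcal/mol; the pair's order, called in electronic energy, comes too close to call in free energy.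

How often such an estimate holds was counted on some computed cases of the class; for further cases it may hold less often.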